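Bonds to make and break, by label, in this step: `N[C:4](=O)[CH2:6][NH:1][N:8]=[O:5]>>[NH:1]=[CH2:6].N[C:4](=O)[N:8]=[O:5]`. The steps classed with this one are steps that start from one molecule, taken from a public data set and computed anew; they share one pattern of bonds with it: a carbon-nitrogen bond forms, a carbon-carbon bond breaks, a nitrogen-nitrogen bond breaks and a carbon-nitrogen single bond becomes a double bond. Of a structure only the changing bonds, and which of them have an atom in common, decide on membership; 9 non-hydrogen atoms is the largest member's size.

The starting molecule is one open chain, and its backbone runs from the amide carbon C4 through the methylene carbon C6 to N1, N8 and O5. C4 carries an amino group and a doubly bonded oxygen besides its link to C6. C6 carries two hydrogens and is bonded to both C4 and N1. N1 carries one hydrogen and is singly bonded to N8, and N8 ends the chain as a nitroso group with O5 on it. The molecule is neutral, and no atom in it is drawn with a formal charge. C6-C4 breaks and N1-N8 breaks, which cuts the chain in two places. C4-N8 forms in the same step, and C6-N1 rises to a double bond. Two neutral molecules come out. One is the imine, with the new double bond between C6 and N1. The other has N8 on C4, with the nitroso group now standing directly on the amide carbon in place of the methylene. At the saddle point four of the five labelled atoms form a ring, and the fifth lies outside it.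

In this class one molecule passes through the saddle point; its barriers here are measured from the minimum at the reactant end of the path, at B3LYP-D3(BJ)/def2-SVP, gas phase, on that level's own geometries and harmonic frequencies. At absolute zero the vibrations still hold energy, the zero-point energy; its change up to the saddle point corrects the electronic barrier. The electronic barrier of this step, 68.3 kcal/mol, becomes 65.0 kcal/mol with zero-point energy: the correction amounts to -3.3 kcal/mol. Four in five of 55 counted steps of the class show a correction from -3.9 kcal/mol to -1.9 kcal/mol, median -3.0 kcal/mol; this step's correction lies inside that range. The rule to carry over: electronic barrier less 3.0 kcal/mol gives the barrier with zero-point energy, within 1.1 kcal/mol for at least four in five counted steps. The rule's answer for this step is 65.3 kcal/mol, the calculated barrier 65.0 kcal/mol; they part by 0.3 kcal/mol: inside the margin.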